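`C[C:4](=[NH:5])[O:9][CH2:7]/[CH:3]=[CH:8]/c1cccc(F)c1`

A: Take the ring of the reacting atoms at the saddle point, six atoms in a chair: N5, C4, O9, C7, C3 and C8, in the step `C[C:4](=[NH:5])[O:9][CH2:7]/[CH:3]=[CH:8]/c1cccc(F)c1>>C[C:4]([NH:5][C@@H:8](c1cccc(F)c1)[CH:3]=[CH2:7])=[O:9]`.

B: What is joined to what on the left?

A: C4 carries a methyl group, a double bond to N5 and a single bond to O9. O9 is joined to the methylene carbon C7, C7 is joined to C3, and C3 is double-bonded to C8, which bears the fluorophenyl group.

B: And what changes on the way to the right side?

A: A new bond N5-C8 forms and O9-C7 breaks. C4-O9 rises to a double bond, and so does C7-C3. N5-C4 drops to a single bond, and so does C3-C8. The step drawn here, read from left to right, is a [3,3]-sigmatropic rearrangement of an allylic imidate to an amide (the Overman type).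

B: Where was the saddle point located?

A: The saddle point and the minima on both sides were optimised at B3LYP-D3(BJ)/def2-SVP in gas phase. Every other level is a single point on those geometries.

B: What is open, then? How high is the barrier at each level, and how far does it differ from one level to another? What does the reaction energy come to?

A: Here the level is B3LYP-D3(BJ)/def2-SVP in the gas phase, energies are told in electronic energy and a barrier is measured from the reactant at its lowest located minimum, save where something else is named. Start with the shifts, and with the dispersion term. At B3LYP-D3(BJ)/def2-SVP, in electronic energy, the D3(BJ) dispersion term lowers the barrier, counted from the reactant at its lowest located minimum, by 3.6 kcal/mol.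

B: And the next level?

A: For the next level, in electronic energy in the gas phase, the change from B3LYP-D3(BJ)/def2-SVP to M06-2X/6-311+G(d,p)//B3LYP-D3(BJ)/def2-SVP raises the barrier, counted from the reactant at its lowest located minimum, by 5.9 kcal/mol.

B: And the remaining one?

A: For that one, in electronic energy in the gas phase, the change from B3LYP-D3(BJ)/def2-SVP to PBE0-D3(BJ)/def2-TZVP//B3LYP-D3(BJ)/def2-SVP raises the barrier, counted from the reactant at its lowest located minimum, by 1.9 kcal/mol.

B: Now the barriers themselves, in the same order.

A: Level after level on the same structures (the saddle point and the minima on both sides, from B3LYP-D3(BJ)/def2-SVP), the barrier in electronic energy above the reactant at its lowest located minimum in the gas phase reads 37.3 kcal/mol at B3LYP-D3(BJ)/def2-SVP, 40.9 kcal/mol at B3LYP/def2-SVP, 43.2 kcal/mol at M06-2X/6-311+G(d,p) and 39.2 kcal/mol at PBE0-D3(BJ)/def2-TZVP.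

B: And the reaction energy, from reactant to product?

A: The step comes out with a -15.0 kcal/mol reaction energy at B3LYP-D3(BJ)/def2-SVP in the gas phase, in electronic energy, between the reactant and the product, each at its lowest located minimum. Next stands a -12.4 kcal/mol reaction energy at B3LYP/def2-SVP//B3LYP-D3(BJ)/def2-SVP in the gas phase, in electronic energy, between the reactant and the product, each at its lowest located minimum. Then comes a -13.4 kcal/mol reaction energy at M06-2X/6-311+G(d,p)//B3LYP-D3(BJ)/def2-SVP in the gas phase, in electronic energy, between the reactant and the product, each at its lowest located minimum. The remaining level gives a -13.8 kcal/mol reaction energy at PBE0-D3(BJ)/def2-TZVP//B3LYP-D3(BJ)/def2-SVP in the gas phase, in electronic energy, between the reactant and the product, each at its lowest located minimum.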